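The bonds to make and break are read off this drawing: `C/[N+:9]([CH2-:6])=[CH:4]\C#N.CC(=O)[C:2](C)=[CH2:5]>>CC(=O)[C@:2]1(C)[CH2:6][N:9](C)[C@H:4](C#N)[CH2:5]1`. The step drawn here, read from left to right, is a 1,3-dipolar cycloaddition of an azomethine ylide to an alkene.

Two bonds have to be made, C4-C5 and C6-C2, and no bond breaks outright. C5-C2, the double bond of the alkene, drops to a single bond, and so does C4-N9, the double bond of the ylide.

Now the two molecules, beginning with the ylide `[CH2-:6]/[N+:9](C)=[CH:4]/C#N`. Its reacting atoms are the chain C6, N9, C4. C6 is a methylene end with two hydrogens and a formal minus charge. N9 bears the formal plus charge and a methyl group, and a double bond joins it to C4. C4 carries one hydrogen and the cyano group, which makes it the substituted end of the chain.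

The alkene `[CH2:5]=[C:2](C)C(C)=O` has two quite different ends. C5 is a methylene end with two hydrogens. C2 has no hydrogen at all: it bears a methyl group and an acetyl group, and the carbonyl carbon of that acetyl group stands directly on C2.

The pairing of the ends is fixed by the labels. C4, the carbon with the cyano group, is joined to the methylene end C5, and the methylene end C6 is joined to C2, the carbon with the methyl and acetyl groups. The saddle point of this step has the shape endo, with the carbonyl of the acetyl group s-cis to the C5-C2 double bond.

The product `CC(=O)[C@@:2]1(C)[CH2:5][C@@H:4](C#N)[N:9](C)[CH2:6]1` is uncharged and holds a new five-membered ring of C2, C5, C4, N9 and C6, with N9 as its one nitrogen, an amine nitrogen that still bears its methyl group. C2 is now a quaternary carbon, and both C2 and C4 are drawn as stereocentres.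

On geometries from B3LYP-D3(BJ)/def2-SVP throughout: electronic energies in the gas phase, with barriers from the complex of the two partners. The two molecules first bind to a complex that lies 0.3 kcal/mol below them at B3LYP/def2-SVP; from the separated molecules the saddle point stands at 3.5 kcal/mol: the barriers here count from the complex, where the climb starts. Keep basis-set superposition in mind: with a double-zeta basis, partners that sit close use each other's basis functions, so the complex and the saddle point both come out a few kcal/mol too low relative to the separated molecules. Between B3LYP/def2-SVP and B3LYP-D3(BJ)/def2-SVP this step's barrier moves by -1.8 kcal/mol: from 3.8 kcal/mol to 2.0 kcal/mol. Eight of ten of the 308 steps of its class computed alike show a move between -3.2 kcal/mol and -1.3 kcal/mol, with a median of -2.1 kcal/mol: this step lies inside that span. For a next step of this class computed alike: add the class's median to the barrier at B3LYP/def2-SVP and allow for 1.1 kcal/mol: in eight of ten or more of these steps the sum lay that near the barrier at B3LYP-D3(BJ)/def2-SVP. This step's own sum, 1.7 kcal/mol, misses its barrier at B3LYP-D3(BJ)/def2-SVP by 0.3 kcal/mol: within the allowance; with nothing added the two barriers lie 1.8 kcal/mol apart; this step is itself among the 308 steps counted.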